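The starting structures are the five-membered ring `Br[c:2]1o[cH:3][cH:5][cH:9]1` and the alkyne `N#C[C:4]#[CH:7]`. In the ring, C2 and C3 both sit next to the oxygen atom. C2 carries the bromine atom, and C3 carries a hydrogen atom. In the alkyne, C4 bears the cyano group and C7 is the terminal carbon with its hydrogen atom. The reacting atoms are C2, C9, C5 and C3 of the ring and C4 and C7 of the alkyne.

The fork lies in which end of the alkyne meets which carbon next to oxygen. In path 2, written `Br[c:2]1o[cH:3][cH:5][cH:9]1.N#C[C:4]#[CH:7]>>N#C[C:4]1=[CH:7][C@H:3]2O[C@:2]1(Br)[CH:9]=[CH:5]2`, the bonds C2-C4 and C3-C7 form, and the cyano-bearing carbon ends up beside the brominated bridgehead in `N#CC1=C[C@@H]2C=C[C@@]1(Br)O2`. In path 1, written `Br[c:2]1o[cH:3][cH:5][cH:9]1.N#C[C:4]#[CH:7]>>N#C[C:4]1=[CH:7][C@:2]2(Br)O[C@H:3]1[CH:5]=[CH:9]2`, the bonds C2-C7 and C3-C4 form, and the product is `N#C[C:4]1=[CH:7][C@@:2]2(Br)[CH:9]=[CH:5][C@@H:3]1O2`. In both paths the reacting atoms form a ring of six atoms at the transition state, and both products keep an oxygen bridge between C2 and C3.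

From the structures alone, the forecaster reasoned that the cyano group would leave C7 as the electrophilic end of the alkyne. It reasoned that the lone pairs of bromine on C2 would push nucleophilic character to the opposite terminus, C3. A union of C3 with C7 was expected to place the developing positive charge on C2, where oxygen and bromine could both spread it. The other pairing would leave that charge on C3, and the forecaster thought that oxygen alone would support it there. The forecaster judged that path 2 would have the lower barrier, and it expected a clear gap of limited size, since it thought bromine only a moderate donor.

For the energies, what follows is electronic energy at ωB97M-V/def2-TZVP on geometries from B3LYP-D3(BJ)/def2-SVP in the gas phase wherever nothing else is named, with each barrier counted from the separated molecules. On the question of which barrier lies below the other, the blind forecast that path 2 would have the lower barrier does not hold: the barrier in electronic energy above the separated molecules at ωB97M-V/def2-TZVP//B3LYP-D3(BJ)/def2-SVP in the gas phase on path 2, 22.3 kcal/mol, is higher than that on path 1, 21.1 kcal/mol. As to the size of the difference, the blind forecast of 1.5 kcal/mol for the gap by which path 2 would lie below the other, both barriers taken in electronic energy above the separated molecules at ωB97M-V/def2-TZVP//B3LYP-D3(BJ)/def2-SVP in the gas phase, came out 2.7 kcal/mol too large.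

The direct comparison of the two barriers says that the barrier in electronic energy above the separated molecules at ωB97M-V/def2-TZVP//B3LYP-D3(BJ)/def2-SVP in the gas phase of path 1 lies 1.2 kcal/mol below that of path 2. In the computed verdict, path 1 is favoured over path 2, of the paths computed. This verdict belongs to ωB97M-V/def2-TZVP on the geometries named above, and only one of the two levels tried names this winner. At the level of the geometries themselves, the barrier in electronic energy above the separated molecules at B3LYP-D3(BJ)/def2-SVP in the gas phase on path 2, 16.8 kcal/mol, and that on path 1, 17.4 kcal/mol, are about the same.

What sets the two transition states apart is a matter of bond orders, and bond orders are Wiberg bond orders in the IAO basis, at B3LYP-D3(BJ)/def2-SVP. For their position along the path, the transition state is early in both paths. Regarding the average progress, the mean share of their change in bond order that the two forming bonds have made at the transition state of path 2, 39%, and that at the transition state of path 1, 39%, are about the same. The individual bonds come next. In path 2, C3-C7 has covered 54% of the way to its product bond order at the transition state of path 2, while C2-C4 has covered 24% of the way to its product bond order. In path 1, C2-C7 has covered 49% of the way to its product bond order at the transition state of path 1, and C3-C4 has covered 30% of the way to its product bond order. The evenness of the bond changes is given by the synchronicity: the synchronicity at the transition state of path 2, 0.61, is smaller than that at the transition state of path 1, 0.75. The products remain to be set side by side, and there the reaction energy in electronic energy between the separate, relaxed molecules of the two sides at ωB97M-V/def2-TZVP//B3LYP-D3(BJ)/def2-SVP in the gas phase on path 2, -19.1 kcal/mol, and that on path 1, -19.7 kcal/mol, are about the same.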